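How high is the barrier in front of the one new bond that this step draws? The reaction as drawn is `Clc1ccc2c(N/N=C/c3ccc(CN4CCCC4)c(OC[CH:3]=[CH2:1])[c:6]3)ccnc2c1>>Clc1ccc2c(N/N=C/c3ccc(CN4CCCC4)c4[c:6]3[C@H:3]([CH2:1])CO4)ccnc2c1`. The change drawn is an attack of an aryl radical on an allyl group that makes a five-membered ring.

A sceptic begins with what the drawing alone can settle. In the reactant, C6 is a carbon of the benzene ring that carries no hydrogen and bears the unpaired electron. One neighbour of C6 holds the oxygen of the allyl group, and the other neighbour holds the side chain with the carbon-nitrogen double bond. The allyl group reaches from that oxygen through a methylene carbon to C3, which is doubly bonded to the terminal carbon C1. In the product, C3-C6 is a new bond, and C1-C3 becomes single. C1 stands outside the new ring as a methylene end with the unpaired electron.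

The drawing settles nothing further. How far apart are C3 and C6 in the transition structure, and what has become of the double bond there? The optimised structure has a C3-C6 length of 2.32 Å at the transition state and a C1-C3 distance of 1.34 Å at the saddle point. What do those figures stand beside? The reactant has C1-C3 at 1.32 Å in the path's first minimum. The product has C1-C3 measuring 1.48 Å at the path's end and a C3-C6 distance of 1.52 Å at the product end.

Now the question from the opening can be put properly: what does reaching that transition state cost? For the energies, gas-phase electronic energy is meant, counted from the reactant-side minimum. A neural network potential named OrbMol v2 produced the geometries and energies. The reactant faces a 1.9 kcal/mol barrier. And where does the step finish? The calculation closes the step with a reaction energy of -34.2 kcal/mol between the minima at either end. The path started from one initial conformer. The potential imitates ωB97M-V with def2-TZVPD.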